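Start with the groups that sit on the reacting atoms in the reaction as drawn: `CC(=O)c1cc[c:2]([O:7][C:6](C)=[S:4])cc1>>CC(=O)c1cc[c:2]([S:4][C:6](C)=[O:7])cc1`. The step drawn here, read from left to right, is a 1,3 shift of an aryl group from oxygen to sulfur in O-aryl thiono compounds. What do you have on the left? The reactant, `CC(=O)c1cc[c:2]([O:7][C:6](C)=[S:4])cc1`, is built on a six-membered carbon ring, and the ring carbon that concerns you is C2, which bears O7. What stands opposite C2 on that ring? An acetyl group. Now follow the chain outward from the ring: O7 links C2 to C6, and C6 carries a methyl group and a double bond to S4. Which bonds must change? C2-S4 forms and C2-O7 breaks. Between the same heteroatoms and C6, O7-C6 rises to a double bond and C6-S4 drops to a single bond. What is new in the product, `C[C:6](=[O:7])[S:4][c:2]1ccc(C(C)=O)cc1`? Sulfur is now the link: S4 joins C2 to C6, and O7 is a carbonyl oxygen on C6. Geometries from B3LYP-D3(BJ)/def2-SVP; on them electronic energies in the gas phase, barriers from the reactant at its lowest located minimum. The barrier of this step: 40.3 kcal/mol at B3LYP/def2-SVP; 39.9 kcal/mol at B3LYP-D3(BJ)/def2-SVP; the move, -0.4 kcal/mol. The median move among 253 steps of its class computed alike is -0.2 kcal/mol; the middle eight tenths reach from -0.5 kcal/mol to +0.3 kcal/mol: this step lies inside that span. The class's median move, -0.2 kcal/mol, is slight, and the allowance is what counts; for a next step computed alike, put the B3LYP-D3(BJ)/def2-SVP barrier at the B3LYP/def2-SVP barrier plus the class's median, allowance 0.5 kcal/mol: of the steps counted, eight of ten or more bear that out. With no median added, this step's two barriers, 40.3 kcal/mol and 39.9 kcal/mol, are 0.4 kcal/mol apart; the sum with the median, 40.1 kcal/mol, is 0.2 kcal/mol off, within the allowance. This step is not among the 253 steps counted.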